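A nitro group sits at one end of a three-carbon chain and a boron ring at the other end in the reactant of `O=[N+]([O-])/[CH:1]=[CH:2]/[CH2:6][B:7]1OCCO1>>O=[N+]([O-])[C@H:1]([CH:2]=[CH2:6])[B:7]1OCCO1`. As drawn, from left to right, this step is a 1,3-borotropic shift of an allylboron compound.

In the reactant, C1 carries the nitro group and one hydrogen, and a double bond joins it to C2, which also bears one hydrogen. That double bond is drawn trans. Next along the chain comes C6, a methylene carbon, and C6 is bonded to the boron atom B7. Boron has three neighbours as drawn: C6 and two oxygens. Those two oxygens are linked by a bridge of two methylene carbons, which gives a five-membered ring holding one boron, two oxygens and two carbons. The nitro group is drawn with a positive nitrogen and one negative oxygen, and the molecule as a whole is neutral.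

The chain keeps its three carbons, the nitro group stays on C1, and the ring stays whole. The bond B7-C6 breaks and the new bond B7-C1 forms, so boron ends up on the carbon that holds the nitro group. In the same step, C2-C1 drops to a single bond and C6-C2 rises to a double bond. In the product, C1 bears four different groups: hydrogen, nitro, the boron ring and C2. It is a stereocentre, drawn as one mirror-image form. C6 is now a methylene end of a terminal alkene.

The geometries come from B3LYP-D3(BJ)/def2-SVP; the barriers, electronic energies in the gas phase, count from the reactant at its lowest located minimum. 41.9 kcal/mol at B3LYP-D3(BJ)/def2-SVP, 41.2 kcal/mol at ωB97M-V/def2-TZVP: this step's barrier moves by -0.7 kcal/mol between the two. Its class, 131 steps computed alike, has a median of -1.6 kcal/mol for that change, with eight of ten from -2.9 kcal/mol to -0.5 kcal/mol: this step lies inside that span. Add the class's median to a barrier at B3LYP-D3(BJ)/def2-SVP: in eight of ten or more of these steps the sum lay within 1.3 kcal/mol of the barrier at ωB97M-V/def2-TZVP; on a next step of the class allow for as much. For this step the sum is 40.3 kcal/mol and the barrier at ωB97M-V/def2-TZVP 41.2 kcal/mol: 0.9 kcal/mol apart, within the allowance; without the median added the miss is 0.7 kcal/mol; this step is itself among the 131 steps counted.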